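`C[C:8](C)=[CH:2][CH2:1][O:5][S@@:6](=O)c1ccc(C#N)cc1`

C8-S6 has to form and C1-O5 has to break in `C[C:8](C)=[CH:2][CH2:1][O:5][S@@:6](=O)c1ccc(C#N)cc1>>C[C:8](C)([CH:2]=[CH2:1])[S:6](=O)(c1ccc(C#N)cc1)=[O:5]`.

The step drawn here, read from left to right, is a [2,3] rearrangement of an allyl sulfinate to an allyl sulfone.

What stands on the left? The reactant is `C[C:8](C)=[CH:2][CH2:1][O:5][S@@:6](=O)c1ccc(C#N)cc1`, an open chain of five reacting atoms running C8, C2, C1, O5, S6. C8 carries two methyl groups and is double-bonded to C2. C2 bears one hydrogen and is joined to C1, a methylene carbon. C1 is joined to O5, and O5 is joined to the sulfur S6. Beyond O5, S6 carries a doubly bonded oxygen and a benzene ring, and the SMILES marks a defined configuration at this sulfur. The ring has a cyano group para to S6.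

What stands on the right? The product is `[CH2:1]=[CH:2][C:8](C)(C)[S:6](=O)(=[O:5])c1ccc(C#N)cc1`. C8 has four neighbours here: its two methyl groups, C2 and S6. C2 still bears one hydrogen, and C1 has become the methylene end of a vinyl group. S6 has four neighbours as well: C8, the benzene ring and two doubly bonded oxygens, one of which is O5. With two doubly bonded oxygens on it, S6 carries no mark of configuration in this drawing.

What happens to the bonds between the reacting atoms that stay joined? C8-C2 drops to a single bond. C2-C1 rises to a double bond. O5-S6 rises to a double bond.

The geometries come from B3LYP-D3(BJ)/def2-SVP and stay the same at both levels; electronic energies in the gas phase are used throughout; a reaction energy is the difference between the reactant and the product, each at its lowest located minimum. At B3LYP-D3(BJ)/def2-SVP this step's reaction energy is 2.2 kcal/mol; at B3LYP-D3(BJ)/def2-TZVP it is -9.5 kcal/mol; that is a shift of -11.7 kcal/mol; the two levels give the reaction energy opposite signs. For this class (98 counted steps), the shift has a median of -14.5 kcal/mol, eight of ten from -15.4 kcal/mol to -12.7 kcal/mol; among those counted, this step lies over that span. On a further step of the class, take 14.5 kcal/mol off its reaction energy at B3LYP-D3(BJ)/def2-SVP to estimate the one at B3LYP-D3(BJ)/def2-TZVP, with a margin of 1.8 kcal/mol, that span's farthest reach from its median; it is the shift's spread that the margin measures: how near either level comes to the true value is another matter. On this step: 2.2 kcal/mol less 14.5 kcal/mol gives -12.3 kcal/mol; the calculation at B3LYP-D3(BJ)/def2-TZVP has -9.5 kcal/mol, 2.8 kcal/mol away, outside the margin; if the 14.5 kcal/mol is left out, the gap comes to 11.7 kcal/mol.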